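Here is the scheme, read from the reactant end, with every bond still where the drawing puts it: `CC[C:5]#[N+:1][S-:7].COC[C:2]#[N:6]>>CC[c:5]1[n:1][s:7][c:2](COC)[n:6]1`.

The step drawn here, read from left to right, is a 1,3-dipolar cycloaddition of a nitrile sulfide to a cyano group.

Take the left partner, `CC[C:5]#[N+:1][S-:7]`. C5 carries an ethyl group and is triple-bonded to N1. N1 bears the formal plus charge and is joined to S7, and S7 bears the formal minus charge. The second partner, `COC[C:2]#[N:6]`, is neutral. Its C2 carries a methoxymethyl group and is triple-bonded to N6. N6 has nothing else attached, and S7 is likewise an open end.

Now the right-hand side, `CC[c:5]1[n:1][s:7][c:2](COC)[n:6]1`. This molecule has a five-membered ring of two carbons, two nitrogens and one sulfur, with the ethyl group and the methoxymethyl group on it. Walking round that ring gives C5, N1, S7, C2, N6 and back to C5. So two bonds form: C5-N6 and S7-C2. N1 stays on both C5 and S7, and N6 stays on C2. The ethyl group stays on C5 and the methoxymethyl group stays on C2. The triple bonds C5-N1 and N6-C2 both end up as ring bonds in that drawing. No bond is drawn as breaking.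

Two conventions apply to everything from here on. Unless something else is named, an energy here is an electronic energy at B3LYP-D3(BJ)/def2-SVP in the gas phase and a barrier is counted from the complex of the two partners. For how far a bond has come, the bond orders are of Wiberg's kind, in the IAO basis.

Watch the pair C5 and N6 and the pair S7 and C2, the atoms that have to meet. The point at 25% of the stretch of the path in which the bonds change has an electronic energy at B3LYP-D3(BJ)/def2-SVP in the gas phase of 10.2 kcal/mol above the complex of the two partners, with 2.17 Å for C5-N6 (bond order 0.20), 2.64 Å for S7-C2 (0.21).

Where does the transition state lie on this stretch? The transition state comes at 32% of the stretch of the path in which the bonds change. And how far have the bond changes come there? Judged by how far the bond changes have come at the transition state, 23% on average (under 40% early, over 60% late), the transition state is early; the per cent of the stretch says where it lies on the way, which is another measure. How high is the climb to that point? The calculation gives a barrier that comes to 10.7 kcal/mol in electronic energy above the complex of the two partners at B3LYP-D3(BJ)/def2-SVP in the gas phase. Next to it stands a barrier that comes to 13.2 kcal/mol in electronic energy above the complex of the two partners at ωB97M-V/def2-TZVP//B3LYP-D3(BJ)/def2-SVP in the gas phase. The path has a single stage.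

Back to the same atoms, C5 and N6, S7 and C2. The point at 97% of the stretch of the path in which the bonds change has an electronic energy at B3LYP-D3(BJ)/def2-SVP in the gas phase of 33.0 kcal/mol below the complex of the two partners, with 1.40 Å for C5-N6 (bond order 1.17), 1.87 Å for S7-C2 (1.06). The point at 97% of that stretch is not the path's end: its energy stands 10.2 kcal/mol above the minimum at the product end of the path. The full path comes to a reaction energy of -43.2 kcal/mol in electronic energy between the minima at the two ends of the path at B3LYP-D3(BJ)/def2-SVP in the gas phase.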